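The question is how high the barrier of `Fc1cc(F)cc([CH2:9][OH:6])c1.C1C[C:5](=[O:7])C1>>Fc1cc(F)cc([CH:9]=[O:6])c1.C1C[CH:5]([OH:7])C1` is, given that one saddle point can be quoted as several numbers.

Two bonds form, H9-C5 and H6-O7, and two break, H9-C9 and O6-H6. H9 passes from C9 to C5, and H6 passes from O6 to O7. C9-O6 rises to a double bond, and C5-O7 drops to a single bond. The carbonyl partner has a four-membered ring, and the alcohol partner has a six-membered ring bearing two fluorine atoms. The step drawn here, read from left to right, is an uncatalysed transfer of two hydrogens from an alcohol to a carbonyl group. How high does the saddle point between the two sides stand? How does that number move with the kind of energy, and how with the level? Where does the step end?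

The setting, unless another is named: electronic energy, ωB97M-V/def2-TZVP//B3LYP-D3(BJ)/def2-SVP, the gas phase, with a barrier measured from the separated molecules. The calculation gives a barrier of 28.8 kcal/mol in electronic energy above the separated molecules at ωB97M-V/def2-TZVP//B3LYP-D3(BJ)/def2-SVP in the gas phase. The next kind of energy brings a barrier of 26.2 kcal/mol in electronic energy with zero-point energy above the separated molecules at ωB97M-V/def2-TZVP//B3LYP-D3(BJ)/def2-SVP in the gas phase.

The enthalpy of activation is the enthalpy of a saddle point minus the enthalpy of its reactants, and it holds the zero-point and thermal terms on top of the electronic energy. Then the enthalpy of activation enters as a barrier of 25.4 kcal/mol in enthalpy above the separated molecules at ωB97M-V/def2-TZVP//B3LYP-D3(BJ)/def2-SVP in the gas phase. The same saddle point stands at a barrier of 39.1 kcal/mol in free energy (harmonic, 1 atm) above the separated molecules at ωB97M-V/def2-TZVP//B3LYP-D3(BJ)/def2-SVP in the gas phase. With the low modes handled apart, the figure is a barrier of 39.8 kcal/mol in free energy (low modes after Grimme, 1 atm) above the separated molecules at ωB97M-V/def2-TZVP//B3LYP-D3(BJ)/def2-SVP in the gas phase. The standard state is the last choice, and it gives a barrier of 37.2 kcal/mol in free energy (harmonic, 1 M) above the separated molecules at ωB97M-V/def2-TZVP//B3LYP-D3(BJ)/def2-SVP in the gas phase and a barrier of 37.9 kcal/mol in free energy (low modes after Grimme, 1 M) above the separated molecules at ωB97M-V/def2-TZVP//B3LYP-D3(BJ)/def2-SVP in the gas phase.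

Now the geometries stay and the level changes. Keeping the structures of the saddle point and of the minima on both sides as B3LYP-D3(BJ)/def2-SVP gave them, the barrier in electronic energy above the separated molecules in the gas phase is 19.6 kcal/mol at B3LYP-D3(BJ)/def2-SVP, 26.7 kcal/mol at M06-2X/6-31G(d), 27.7 kcal/mol at ωB97X-D/6-311+G(d,p), 23.7 kcal/mol at ωB97X-D/def2-SVP and 28.8 kcal/mol at ωB97M-V/def2-TZVP. Beside that series stand the shifts against the geometry's own level. First, in electronic energy in the gas phase, the change from B3LYP-D3(BJ)/def2-SVP to ωB97X-D/def2-SVP//B3LYP-D3(BJ)/def2-SVP raises the barrier, counted from the separated molecules, by 4.1 kcal/mol. Second, in electronic energy in the gas phase, the change from B3LYP-D3(BJ)/def2-SVP to M06-2X/6-31G(d)//B3LYP-D3(BJ)/def2-SVP raises the barrier, counted from the separated molecules, by 7.1 kcal/mol. Third, in electronic energy in the gas phase, the change from B3LYP-D3(BJ)/def2-SVP to ωB97X-D/6-311+G(d,p)//B3LYP-D3(BJ)/def2-SVP raises the barrier, counted from the separated molecules, by 8.1 kcal/mol.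

Where does the step lead? The step has a reaction energy that comes to 4.3 kcal/mol in electronic energy between the minima at the two ends of the path at B3LYP-D3(BJ)/def2-SVP in the gas phase. The step has a reaction energy that comes to 7.0 kcal/mol in electronic energy between the minima at the two ends of the path at ωB97M-V/def2-TZVP//B3LYP-D3(BJ)/def2-SVP in the gas phase.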